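Let us start with what we can read off the drawings. The same alkyne, `[CH:3]#[C:8]C(F)(F)F`, meets the dioxolanyl member `C/[C:7](=[S+:2]\[O-:9])C1OCCO1` in one reaction and the methoxymethyl member `COC/[C:7](C)=[S+:2]/[O-:9]` in the other. In both, C7 carries a methyl group and is double-bonded to S2, and S2 carries O9. The alkyne has the trifluoromethyl group on C8 and a hydrogen on C3. Two bonds form, C7-C3 and O9-C8, and the atoms C7, S2, O9, C8 and C3 close into a five-membered ring. The one thing we change is the second group on C7, an atom that gains a bond. In one member that group joins C7 through a ring carbon bearing two oxygens; in the other it joins through a methylene carrying one oxygen.

The forecaster reasoned that the two oxygens of the dioxolanyl ring would pull electron density away from C7. It expected this pull to make C7 a poorer nucleophilic end toward what it judged an electron-poor alkyne. It argued that a branched carbon on C7 would force more distortion in the transition state than the flexible methoxymethyl chain. The forecaster expected the methoxymethyl member to have the lower barrier, and it guessed a clear gap between the two members.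

The level is ωB97M-V/def2-TZVP//B3LYP-D3(BJ)/def2-SVP in the gas phase and the energies are given in electronic energy, unless something else is named; a barrier is counted from the separated molecules. The blind forecast that the methoxymethyl member would have the lower barrier does not hold: the barrier in electronic energy above the separated molecules at ωB97M-V/def2-TZVP//B3LYP-D3(BJ)/def2-SVP in the gas phase for the methoxymethyl member, 21.8 kcal/mol, is higher than that for the 1,3-dioxolan-2-yl member, 20.6 kcal/mol. The size of the gap comes next. The blind forecast of 2.0 kcal/mol for the gap by which the methoxymethyl member would lie below the other, both barriers taken in electronic energy above the separated molecules at ωB97M-V/def2-TZVP//B3LYP-D3(BJ)/def2-SVP in the gas phase, came out 3.2 kcal/mol too large. Member against member, the barrier in electronic energy above the separated molecules at ωB97M-V/def2-TZVP//B3LYP-D3(BJ)/def2-SVP in the gas phase of the methoxymethyl member lies 1.2 kcal/mol above that of the 1,3-dioxolan-2-yl member.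

Now we look at each transition state. The varied group sits on C7. The bond to ask about next is C7-C3. C7-C3 at the transition state of the methoxymethyl member, 2.26 Å, is longer than that bond at the transition state of the 1,3-dioxolan-2-yl member, 2.21 Å. Then comes O9-C8, the other new bond, along with how far the two forming bonds have come. Bond orders are Wiberg bond orders in the IAO basis, at B3LYP-D3(BJ)/def2-SVP. The two members are about the same in the O9-C8 distance, the mean share of their change in bond order that the two forming bonds have made and the synchronicity, all at the transition state. And where on the path do the two saddle points stand? The transition state is early in both members.

Where does the step end? Both members end at the ring we drew at the start. The reaction energy in electronic energy between the separate, relaxed molecules of the two sides at ωB97M-V/def2-TZVP//B3LYP-D3(BJ)/def2-SVP in the gas phase for the 1,3-dioxolan-2-yl member, -56.9 kcal/mol, is lower than that for the methoxymethyl member, -54.1 kcal/mol. We can also set the two barriers side by side once more: the barrier in electronic energy above the separated molecules at B3LYP-D3(BJ)/def2-SVP in the gas phase for the 1,3-dioxolan-2-yl member, 10.7 kcal/mol, is lower than that for the methoxymethyl member, 12.0 kcal/mol.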